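The reactant `N=[C:3]=[CH:8][N:9]=[O:7]` is an open chain. At one end an unsubstituted imine nitrogen is doubly bonded to C3, and C3 is in turn doubly bonded to C8, so C3 is the central carbon of a cumulated pair of double bonds. C8 bears one hydrogen and is singly bonded to N9, which carries the terminal oxygen O7 through a double bond. The product `[H]/N=[C:3]1\[O:7][N:9]=[CH:8]1` keeps the imine nitrogen outside a ring of four atoms as drawn, made of C3, O7, N9 and C8. Reading one structure against the other names the changes. C3-O7 forms and thereby closes the ring. C8-C3 drops to a single bond, C8-N9 rises to a double bond, and N9-O7 drops to a single bond. No bond is broken outright, and no atom leaves or enters. At the saddle point the reacting atoms form a ring of four atoms.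

The drawn structures give the sequence of bonds and nothing on the energy. How high does the saddle point stand above the open chain, and how does the ring compare with the chain in energy? A further question belongs to every such number: what do other levels give when they are applied as single points to the same optimised saddle point and minima? For the convention, the level is B3LYP-D3(BJ)/def2-SVP in the gas phase and the energies are given in electronic energy, unless something else is named; a barrier is counted from the minimum at the reactant end of the path. The ring closure comes out with a 12.6 kcal/mol barrier in electronic energy above the minimum at the reactant end of the path at B3LYP-D3(BJ)/def2-SVP in the gas phase. The accompanying change between chain and ring is a reaction energy of -8.0 kcal/mol in electronic energy between the minima at the two ends of the path at B3LYP-D3(BJ)/def2-SVP in the gas phase.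

The nearest relative by name is taken next. It yields a 12.7 kcal/mol barrier in electronic energy above the minimum at the reactant end of the path at B3LYP/def2-SVP//B3LYP-D3(BJ)/def2-SVP in the gas phase, together with a reaction energy of -8.1 kcal/mol in electronic energy between the minima at the two ends of the path at B3LYP/def2-SVP//B3LYP-D3(BJ)/def2-SVP in the gas phase. As for the difference, set against B3LYP-D3(BJ)/def2-SVP, B3LYP/def2-SVP//B3LYP-D3(BJ)/def2-SVP moves the barrier, counted from the minimum at the reactant end of the path, by 0.1 kcal/mol, which counts as about the same, both in electronic energy in the gas phase.

Two further levels remain, each evaluated on the same stationary points. One of them assigns the closure a 16.4 kcal/mol barrier in electronic energy above the minimum at the reactant end of the path at M06-2X/def2-TZVP//B3LYP-D3(BJ)/def2-SVP in the gas phase. For chain and ring it has a reaction energy of -11.4 kcal/mol in electronic energy between the minima at the two ends of the path at M06-2X/def2-TZVP//B3LYP-D3(BJ)/def2-SVP in the gas phase. In the comparison, set against B3LYP-D3(BJ)/def2-SVP, M06-2X/def2-TZVP//B3LYP-D3(BJ)/def2-SVP raises the barrier, counted from the minimum at the reactant end of the path, by 3.8 kcal/mol, both in electronic energy in the gas phase.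

The remaining single points attach a 13.6 kcal/mol barrier in electronic energy above the minimum at the reactant end of the path at ωB97M-V/def2-TZVP//B3LYP-D3(BJ)/def2-SVP in the gas phase to the same closure of C3-O7. They also supply a reaction energy of -13.1 kcal/mol in electronic energy between the minima at the two ends of the path at ωB97M-V/def2-TZVP//B3LYP-D3(BJ)/def2-SVP in the gas phase. Here, set against B3LYP-D3(BJ)/def2-SVP, ωB97M-V/def2-TZVP//B3LYP-D3(BJ)/def2-SVP moves the barrier, counted from the minimum at the reactant end of the path, by 1.0 kcal/mol, which counts as about the same, both in electronic energy in the gas phase.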